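Which groups sit on the reacting atoms? In the alkyne `CC(C)OC[C:2]#[CH:1]`, C2 carries a methylene group linked through an ether oxygen to an isopropyl group, and C1, at the chain end, carries one hydrogen. In the sulfenic acid `C[S:8][OH:6]`, S8 carries a methyl group and O6, and H6 sits on O6. The other side of the step is one molecule, the vinyl sulfoxide `CC(C)OC[C:2](=[CH2:1])[S@@:8](C)=[O:6]`.

The step drawn here, read from left to right, is a syn addition of a sulfenic acid to an alkyne over five centres, giving the vinyl sulfoxide.

Which atoms are those five centres? They are C1, C2, S8, O6 and H6.

Which bonds are new on the product side? C1-H6 forms, and C2-S8 forms.

Which bond is gone? O6-H6 breaks, and O6 carries no hydrogen in the vinyl sulfoxide.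

What is drawn between the two alkyne carbons? C1-C2 is drawn triple in the alkyne and double in the vinyl sulfoxide, where C1 is a methylene end with two hydrogens, one of them the former H6.

What is drawn at the sulfur? The link between S8 and O6 is drawn single in the sulfenic acid and double in the vinyl sulfoxide, and the drawing of the product gives S8 a defined configuration.

In this class two molecules become one; the level is B3LYP-D3(BJ)/def2-SVP in the gas phase, for geometries and harmonic frequencies too; the two reaction energies told here are taken between the separate, relaxed molecules of the two sides, as the product side's energy less the reactant side's. This step's reaction energy: -30.2 kcal/mol in electronic energy, -27.3 kcal/mol with zero-point energy; the correction is +2.9 kcal/mol. The correction is a change in zero-point energy, the energy that every vibration keeps even at absolute zero: where two molecules join, part of their translation and rotation turns into new vibrations, which add to the product side's zero-point energy. For the 22,029 computed steps of whatever class in which two molecules become one, the largest with 28 non-hydrogen atoms, the median of the corrections is +4.5 kcal/mol and four in five fall between +3.4 kcal/mol and +5.6 kcal/mol; without a class to go by, the estimate is the electronic reaction energy plus 4.5 kcal/mol, give or take 1.1 kcal/mol. That count is mostly of cycloadditions, though, and a whole class of any kind can lie outside its margin. In this class by itself 289 steps are counted: a median correction of +2.9 kcal/mol, with four in five from +2.7 kcal/mol to +3.1 kcal/mol; this step lies inside that range. For a further step of the class: add 2.9 kcal/mol to its electronic reaction energy to obtain the one with zero-point energy; margin 0.2 kcal/mol, that range's farthest reach from its median; the margins told here describe the correction's spread, not the reaction energy's accuracy. For this step the coarser estimate is -25.7 kcal/mol, the computed value -27.3 kcal/mol: 1.6 kcal/mol away, outside the coarser rule's margin of 1.1 kcal/mol. The class's rule on this step: -30.2 kcal/mol plus 2.9 kcal/mol gives -27.3 kcal/mol, which is the computed value to the tenth; the nearer estimate is the class's.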